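`Fc1ccccc1[NH2+:9][BH3-:5].C/[CH:3]=[N:8]/C`

We have two molecules on the board, so let us begin with what sits on the reacting atoms. N9 carries an aryl ring with a fluorine on the carbon next to the point of attachment. N9 also carries two hydrogens, H9 among them, and it is bonded to B5, which bears three hydrogens, H5 among them. In the partner, C3 carries a methyl group and is doubly bonded to N8, which carries a methyl group of its own.

Let us write the step out: `Fc1ccccc1[NH2+:9][BH3-:5].C/[CH:3]=[N:8]/C>>Fc1ccccc1[NH:9][BH2:5].C[CH2:3][NH:8]C`.

As drawn, from left to right, this step is a transfer of two hydrogens from an amine borane to an imine.

Reading the drawing, B5-H5 breaks and H5-C3 forms, H9-N9 breaks and H9-N8 forms, and C3-N8 drops to a single bond.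

What height should we put on this from the structures alone? The forecaster expected the fluorinated aryl group to pull density from N9. It reasoned that H9 would become more acidic and that the nitrogen-boron bond of the starting borane would be weakened. It expected boron to be less hydridic too, which would slow the hydride's move. The forecaster concluded that the barrier would be lowered on balance. For the overall energy, the forecaster reasoned that saturating the carbon-nitrogen double bond should be strongly downhill. It expected the loss of the two hydrogens to cost little, because the product would gain a partial nitrogen-boron double bond.

Now we need a convention for the numbers: barriers are counted from the separated molecules; unless something else is named they are given in electronic energy, in the gas phase, at ωB97M-V/def2-TZVP//B3LYP-D3(BJ)/def2-SVP.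

We start from the bare electronic energy, where the calculation gives an 8.0 kcal/mol barrier in electronic energy above the separated molecules at ωB97M-V/def2-TZVP//B3LYP-D3(BJ)/def2-SVP in the gas phase. On the height of the saddle point, the blind forecast of 22.0 kcal/mol for the barrier in electronic energy above the separated molecules at ωB97M-V/def2-TZVP//B3LYP-D3(BJ)/def2-SVP in the gas phase was 14.0 kcal/mol too high.

Next in line is zero-point energy, and here we have a 7.4 kcal/mol barrier in electronic energy with zero-point energy above the separated molecules at ωB97M-V/def2-TZVP//B3LYP-D3(BJ)/def2-SVP in the gas phase.

The enthalpy of activation is the heat that must go in at constant pressure to bring the starting molecules to the saddle point. For this step we write down a 6.9 kcal/mol barrier in enthalpy above the separated molecules at ωB97M-V/def2-TZVP//B3LYP-D3(BJ)/def2-SVP in the gas phase.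

Free energy comes next, with a 19.8 kcal/mol barrier in free energy (harmonic, 1 atm) above the separated molecules at ωB97M-V/def2-TZVP//B3LYP-D3(BJ)/def2-SVP in the gas phase. Then we turn to the treatment of the low modes, and the board shows a 20.5 kcal/mol barrier in free energy (low modes after Grimme, 1 atm) above the separated molecules at ωB97M-V/def2-TZVP//B3LYP-D3(BJ)/def2-SVP in the gas phase. The standard state is the remaining thing to vary, and it brings a 17.9 kcal/mol barrier in free energy (harmonic, 1 M) above the separated molecules at ωB97M-V/def2-TZVP//B3LYP-D3(BJ)/def2-SVP in the gas phase. With the low-mode treatment and that standard state in one number, we arrive at an 18.6 kcal/mol barrier in free energy (low modes after Grimme, 1 M) above the separated molecules at ωB97M-V/def2-TZVP//B3LYP-D3(BJ)/def2-SVP in the gas phase.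

Up to here every count starts from the separated molecules. Now we move the zero, and the climb comes out as a 19.6 kcal/mol barrier in electronic energy above the complex of the two partners at ωB97M-V/def2-TZVP//B3LYP-D3(BJ)/def2-SVP in the gas phase.

Counted from the complex of the two partners the barrier in electronic energy at B3LYP-D3(BJ)/def2-SVP in the gas phase is 16.5 kcal/mol higher than counted from the separated molecules.

The depth of the complex is no sharp number here: in a double-zeta basis close partners borrow each other's basis functions, and that lowers both the complex and the transition state by a few kcal/mol against the separated molecules.

Now to where the step leads.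

The path has a reaction energy in electronic energy between the minima at the two ends of the path at ωB97M-V/def2-TZVP//B3LYP-D3(BJ)/def2-SVP in the gas phase that comes to -23.5 kcal/mol.

We also note a reaction energy in electronic energy between the minima at the two ends of the path at B3LYP-D3(BJ)/def2-SVP in the gas phase that comes to -22.0 kcal/mol.

The two sides show a reaction energy in electronic energy between the separate, relaxed molecules of the two sides at ωB97M-V/def2-TZVP//B3LYP-D3(BJ)/def2-SVP in the gas phase that comes to -29.9 kcal/mol.

The blind forecast of -24.0 kcal/mol for the reaction energy in electronic energy between the separate, relaxed molecules of the two sides at ωB97M-V/def2-TZVP//B3LYP-D3(BJ)/def2-SVP in the gas phase was 5.9 kcal/mol too high.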